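On seeing `O=[N+]([O-])/[CH:2]=[CH:1]\[O:5][CH2:7][CH:6]=[CH2:8]` and `O=[N+]([O-])[C@@H:2]([CH2:8][CH:6]=[CH2:7])[CH:1]=[O:5]`, the forecaster thought of a sigmatropic shift of an allyl vinyl ether. The drawn structures allow the bookkeeping to be read off directly. The allyl group hangs on O5 through C7, and its other end is the terminal methylene C8. On the vinyl side O5 is joined to C1, and C1 is doubly bonded to C2, the carbon that bears the nitro group. In the product C2 carries the allyl chain through C8, and C1 has become the carbon of an aldehyde. One bond therefore forms, C2-C8, and one breaks, O5-C7. C1-O5 rises to a double bond and C2-C1 drops to a single bond. In the allyl part, C7-C6 rises to a double bond and C6-C8 drops to a single bond. The reacting atoms form a ring of six atoms at the transition state, and the arrangement examined here is the boat.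

The forecaster reasoned that the breaking of the carbon-oxygen bond would leave some positive character on the allyl fragment and some negative character on the fragment holding the oxygen. The nitro group on the bond-forming carbon was expected to stabilise that developing negative charge. From this the forecaster inferred that the breaking bond would be stretched beyond that of an unsubstituted ether, while the forming bond would still be long. The same stabilisation should reduce the barrier relative to the unsubstituted case. The boat arrangement was expected to add a penalty over the chair, which the forecaster pictured as arising from eclipsing of the two three-atom fragments and from poorer overlap between them. The net barrier was guessed from these two opposing contributions. The forecaster argued that the product, with its strong carbonyl bond, would lie well below the reactant and that this would keep the transition state from being late. Bond breaking and bond forming were both expected to be partial and roughly balanced in progress, so the forecaster judged that the transition state would be central.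

The geometry comes before the energy. For the new carbon-carbon bond the optimised saddle point has C2-C8 at 2.42 Å at the transition state, against C2-C8 at 1.53 Å at the product end of the path. The blind forecast of 2.35 Å for C2-C8 at the transition state is 0.07 Å shorter than the calculated value and counts as a hit. The carbon-oxygen bond starts with O5-C7 at 1.45 Å at the reactant end of the path and is found with O5-C7 at 2.08 Å at the transition state. On this second distance, the forecast of 2.00 Å for O5-C7 is 0.08 Å shorter than the calculated value and counts as a hit.

Distances alone leave open how far each bond has changed, and bond orders address that question. As a convention for what follows, the bond orders are of Wiberg's kind, in the IAO basis and the charges are IAO charges, at B3LYP-D3(BJ)/def2-SVP. The ring at the saddle point shows a bond order of 0.28 for C2-C8 at the transition state and a bond order of 0.30 for O5-C7. Of the four bonds that only change their order, the vinyl side has a bond order of 1.56 for C1-O5 and a bond order of 1.35 for C2-C1. The allyl side has a bond order of 1.45 for C7-C6 and a bond order of 1.51 for C6-C8. Expressed as progress, C2-C8 has made 29% of its change in bond order, whereas O5-C7 has made 67% of its change in bond order. The two bonds are thus less balanced in progress than the forecaster expected, with breaking ahead of forming. In the sequence of events, along the path C2-C8 lags behind O5-C7, and the path has a single stage. The calculation also states that on average the two forming and breaking bonds stand at 48% of their change in bond order at the transition state. Regarding the place of the saddle point between the two ends, the blind forecast that the transition state would be central holds: the transition state is central.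

The remaining question is how high the saddle point lies. For the energies, the level is ωB97M-V/def2-TZVP//B3LYP-D3(BJ)/def2-SVP in the gas phase and the energies are given in electronic energy, unless something else is named; a barrier is counted from the reactant at its lowest located minimum. The overall change from ether to aldehyde comes out as a -19.2 kcal/mol reaction energy in electronic energy between the separate, relaxed molecules of the two sides at ωB97M-V/def2-TZVP//B3LYP-D3(BJ)/def2-SVP in the gas phase. The climb through the boat ring is a 34.0 kcal/mol barrier in electronic energy above the reactant at its lowest located minimum at ωB97M-V/def2-TZVP//B3LYP-D3(BJ)/def2-SVP in the gas phase. The blind forecast of 28.0 kcal/mol for the barrier in electronic energy above the reactant at its lowest located minimum at ωB97M-V/def2-TZVP//B3LYP-D3(BJ)/def2-SVP in the gas phase lies 6.0 kcal/mol under the calculated value.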